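Question: for the cycloaddition `[CH2:6]=[CH:7][CH:3]=[CH2:1].CN(C)C(=O)[CH:4]=[CH2:9]>>CN(C)C(=O)[C@H:4]1[CH2:1][CH:3]=[CH:7][CH2:6][CH2:9]1`, how high is the barrier at the level of the geometries, and how does the number move when other levels are applied to those geometries?

Answer. Two bonds have to be made: C6-C9 forms and C1-C4 forms. They join the two methylene ends of the diene `[CH2:6]=[CH:7][CH:3]=[CH2:1]`, C6 and C1, to the two alkene carbons of `[CH2:9]=[CH:4]C(=O)N(C)C`. C9 is the methylene end of that alkene, and C4 is the carbon that bears the dimethylamide group. Within the diene, C6-C7 drops to a single bond and C3-C1 drops to a single bond, while C7-C3 rises to a double bond. In the alkene partner, C9-C4 drops to a single bond. The product is the cyclohexene `CN(C)C(=O)[C@H:4]1[CH2:1][CH:3]=[CH:7][CH2:6][CH2:9]1`, with the amide group on C4. At the saddle point the reacting atoms form a ring of six atoms; the diene is s-cis and the approach is endo.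

The structures tell which bonds change, and they leave the energies open. How high is the climb to the saddle point? How does that number move with the functional, with the basis set, and with the dispersion term? A convention comes before any energy: what follows is electronic energy at B3LYP-D3(BJ)/def2-SVP in the gas phase wherever nothing else is named, with each barrier counted from the separated molecules.

With the geometry's own method, the calculation gives a barrier of 10.3 kcal/mol in electronic energy above the separated molecules at B3LYP-D3(BJ)/def2-SVP in the gas phase. For the whole step it gives a reaction energy of -46.6 kcal/mol in electronic energy between the separate, relaxed molecules of the two sides at B3LYP-D3(BJ)/def2-SVP in the gas phase.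

What is left when the dispersion term is taken away from this functional? The calculation then gives a barrier of 20.5 kcal/mol in electronic energy above the separated molecules at B3LYP/def2-SVP//B3LYP-D3(BJ)/def2-SVP in the gas phase. Seen from the other side, at B3LYP-D3(BJ)/def2-SVP, in electronic energy, the D3(BJ) dispersion term lowers the barrier, counted from the separated molecules, by 10.2 kcal/mol.

Now the functional is exchanged while the basis set stays. The next hybrid gives a barrier of 8.5 kcal/mol in electronic energy above the separated molecules at PBE0-D3(BJ)/def2-SVP//B3LYP-D3(BJ)/def2-SVP in the gas phase. Against the geometry's own method, going from B3LYP-D3(BJ)/def2-SVP to PBE0-D3(BJ)/def2-SVP//B3LYP-D3(BJ)/def2-SVP, in electronic energy in the gas phase, lowers the barrier, counted from the separated molecules, by 1.9 kcal/mol. Its value for the whole step is a reaction energy of -57.2 kcal/mol in electronic energy between the separate, relaxed molecules of the two sides at PBE0-D3(BJ)/def2-SVP//B3LYP-D3(BJ)/def2-SVP in the gas phase.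

Two range-separated functionals come next. With one of them the calculation gives a barrier of 14.3 kcal/mol in electronic energy above the separated molecules at ωB97X-D/def2-SVP//B3LYP-D3(BJ)/def2-SVP in the gas phase. As a shift, going from B3LYP-D3(BJ)/def2-SVP to ωB97X-D/def2-SVP//B3LYP-D3(BJ)/def2-SVP, in electronic energy in the gas phase, raises the barrier, counted from the separated molecules, by 3.9 kcal/mol. With the other it gives a barrier of 13.7 kcal/mol in electronic energy above the separated molecules at ωB97M-V/def2-SVP//B3LYP-D3(BJ)/def2-SVP in the gas phase. Here, going from B3LYP-D3(BJ)/def2-SVP to ωB97M-V/def2-SVP//B3LYP-D3(BJ)/def2-SVP, in electronic energy in the gas phase, raises the barrier, counted from the separated molecules, by 3.4 kcal/mol.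

What does this functional give with the second basis set? The calculation gives a barrier of 17.0 kcal/mol in electronic energy above the separated molecules at ωB97M-V/def2-TZVP//B3LYP-D3(BJ)/def2-SVP in the gas phase. Measured against the starting value, going from B3LYP-D3(BJ)/def2-SVP to ωB97M-V/def2-TZVP//B3LYP-D3(BJ)/def2-SVP, in electronic energy in the gas phase, raises the barrier, counted from the separated molecules, by 6.7 kcal/mol. For the whole step the same combination gives a reaction energy of -47.3 kcal/mol in electronic energy between the separate, relaxed molecules of the two sides at ωB97M-V/def2-TZVP//B3LYP-D3(BJ)/def2-SVP in the gas phase.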